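How high is the barrier for this step, in which a copper hydride meets an alkene? The answer begins with the structures, which are drawn here: `[CuH:5]<-1<-2(<-[CH:2](Cc3c(-c4cscc4)oc(-c4ccc(cc4)F)n3)=[CH2:3]1)<-[P:4](c1c(cccc1)[P]2(C)C)(C)C>>[Cu:5]<-1(<-[P:4](C)(C)c2ccccc2[P]1(C)C)[C@H:2](Cc1nc(-c2ccc(cc2)F)oc1-c1cscc1)[CH3:3]`.

An arrow marks a ligand atom that lends electrons to the metal, and neighbouring carbons with arrows are held side-on as one unit. Read that way, the start has Cu5 bearing the hydrogen H5, the phosphorus P4 and the side-on pair C2-C3. At the start Cu5 carries bis(dimethylphosphino)benzene, and with P4 and its partner phosphorus the metal closes a five-membered ring, each phosphorus also carrying two methyl groups. C3 is a terminal methylene carbon, while C2 bears a methylene link to a five-membered ring of oxygen and nitrogen, and that ring carries a fluorophenyl group and a sulfur-containing five-membered ring. In the end structure C3 is a methyl group and C2 is a stereocentre.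

In kind, the step is an insertion of an alkene into a copper-hydrogen bond that leaves copper on the inner carbon. As drawn, C3-H5 forms, and Cu5-H5 and Cu5-C3 break. A neural network potential named OrbMol v2 produced both geometries and energies; OrbMol v2 was fitted to ωB97M-V/def2-TZVPD, and a small network trained at that level on like steps corrected geometries and energies alike.

Which way round does the alkene add? The direction of addition was fixed by the drawing and not found by the calculation, and the direction with Cu5 on C3 is not covered here. Does the hydride have another target in this molecule? Whether the hydride would take another group of the molecule first was not examined. What spin state applies? All three points were computed with paired spins, as a singlet.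

The shape comes next, first around the moving hydrogen. Cu5-H5 is 1.59 Å at the outset and 1.62 Å at the top, and C3-H5 runs from 1.59 Å at the top to 1.09 Å at the finish. The metal's contacts with the carbons and phosphorus follow. Cu5-C3 moves from 2.15 Å at the outset to 2.09 Å at the top and to 3.06 Å at the finish, and at the finish Cu5-C2 measures 2.00 Å. Cu5-P4 is 2.26 Å at the top and 2.40 Å at the finish. The carbon skeleton completes the picture. At the top C2-C3 is 1.43 Å; it is 1.36 Å at the outset and 1.53 Å at the finish.

The energies close the answer. Values are gas-phase electronic energy, counted from the first minimum. The path passes through a saddle point 12.8 kcal/mol above the start. A single initial conformer lies behind the barrier. The second minimum sits 14.5 kcal/mol below the first. That leaves a return barrier of 27.3 kcal/mol. Zero-point energy is missing from the electronic energies, while a hydrogen moves in this step. The earlier and later steps of the cycle were not calculated.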